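Take the two partners as drawn, and keep your finger on the labels. In `N#Cc1cccc([N:3]=[N+:9]=[N-:2])c1` the azide chain runs N3, N9, N2. N3 sits on a benzene ring, and that ring also carries a cyano group, meta to N3. N9 stands in the middle with a formal positive charge, and N2 at the tip has a formal negative charge. Now the other partner, `CO[C:6](C)=[CH2:7]`. C6 carries a methoxy group and a methyl group, and C7 is a methylene end with nothing but hydrogens on it. Here is the whole step: `N#Cc1cccc([N:3]=[N+:9]=[N-:2])c1.CO[C:6](C)=[CH2:7]>>CO[C@@:6]1(C)[N:2]=[N:9][N:3](c2cccc(C#N)c2)[CH2:7]1`.

As drawn, from left to right, this step is a 1,3-dipolar cycloaddition of an azide to an alkene.

Which atom joins which? You can read that off the drawing. N3-C7 forms, so the nitrogen with the benzene ring ends up on the methylene end. N2-C6 forms, so the nitrogen at the tip ends up on the carbon with the methoxy and methyl groups. Those are the two new bonds. You can also see that C7-C6 drops to a single bond, and N3-N9 drops to a single bond as well. The product, `CO[C@]1(C)CN(c2cccc(C#N)c2)N=N1`, has a ring of five atoms, and you will find both formal charges gone from it. The drawing stops there, and the rest needs the calculation.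

For everything that comes next, you need two conventions. Unless something else is named, an energy here is an electronic energy at B3LYP-D3(BJ)/def2-SVP in the gas phase and a barrier is counted from the complex of the two partners. As for bonds, the bond orders are of Wiberg's kind, in the IAO basis.

Now walk along the path from the reactant end. Ask of each point where it lies, what it costs and how far apart the atoms stand. Put your eye on the pairs N3 and C7, N2 and C6. 2% of the way along the stretch of the path in which the bonds change, the electronic energy at B3LYP-D3(BJ)/def2-SVP in the gas phase lies 15.9 kcal/mol above the complex of the two partners; N3-C7 measures 2.50 Å (bond order 0.06), N2-C6 measures 2.64 Å (0.05).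

Where does the transition state lie on this stretch? The transition state comes at 42% of the stretch of the path in which the bonds change.

And how high is it? The calculation gives a barrier that comes to 24.4 kcal/mol in electronic energy above the complex of the two partners at B3LYP-D3(BJ)/def2-SVP in the gas phase. Right beside it stands a barrier that comes to 29.0 kcal/mol in electronic energy above the complex of the two partners at ωB97M-V/def2-TZVP//B3LYP-D3(BJ)/def2-SVP in the gas phase.

How far have the bond changes come at that saddle point? Judged by how far the bond changes have come at the transition state, 34% on average (under 40% early, over 60% late), the transition state is early; the per cent of the stretch says where it lies on the way, which is another measure. Along the path the bonds change in one stage.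

Go on along the path and return to the same atoms, N3 and C7, N2 and C6. 77% of the way along the stretch of the path in which the bonds change, the electronic energy at B3LYP-D3(BJ)/def2-SVP in the gas phase lies 9.4 kcal/mol above the complex of the two partners; N3-C7 measures 1.79 Å (bond order 0.76), N2-C6 measures 1.79 Å (0.73). The point at 77% of that stretch is not the path's end: its energy stands 30.0 kcal/mol above the minimum at the product end of the path. The whole path has a -20.6 kcal/mol reaction energy in electronic energy between the minima at the two ends of the path at B3LYP-D3(BJ)/def2-SVP in the gas phase.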